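`CC/[CH:7]=[N+:8](/C)[CH2-:5].C/[CH:4]=[CH:2]\C(F)(F)F`

We start at the whiteboard with a ring of five atoms, C7, N8, C5, C4 and C2, and with the step as drawn: `CC/[CH:7]=[N+:8](/C)[CH2-:5].C/[CH:4]=[CH:2]\C(F)(F)F>>CC[C@@H:7]1[N:8](C)[CH2:5][C@H:4](C)[C@@H:2]1C(F)(F)F`.

As drawn, from left to right, this step is a 1,3-dipolar cycloaddition of an azomethine ylide to an alkene.

Partner A is `[CH2-:5]/[N+:8](C)=[CH:7]\CC`, which bears C5, C7 and N8, and partner B is `C/[CH:4]=[CH:2]\C(F)(F)F`, which bears C2 and C4.

Let us read the drawing slowly. Two bonds form, C7-C2 and C5-C4. C7-N8 drops to a single bond, and C2-C4 drops to a single bond. N8 carries the formal positive charge and a methyl group, C5 is a methylene end with the formal negative charge, and C7 carries an ethyl group. On the other molecule, C4 carries a methyl group and C2 the trifluoromethyl group.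

That leaves us with open questions. How long are the new bonds at the saddle point? How far have their bond orders moved? Which partner gives electrons, and what does the climb cost?

We begin with geometry. The optimised structure is exo and has 2.64 Å for C7-C2 and 2.48 Å for C5-C4 at the transition state. Our yardstick for those distances is C7-C2 at 1.56 Å at the product end of the path and C5-C4 at 1.56 Å.

Now we turn to bond orders, and charges are IAO charges and bond orders are Wiberg bond orders in the IAO basis, at B3LYP-D3(BJ)/def2-SVP. At the saddle point we find C7-C2 with a bond order of 0.18 at the transition state and C5-C4 with a bond order of 0.25. Among the bonds already drawn, the same structure has C7-N8 with a bond order of 1.36, C2-C4 with a bond order of 1.64 and C5-N8 with a bond order of 1.31. On average the two forming bonds stand at 19% of their change in bond order, and the saddle point is early.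

Which way do the electrons go? The gap from the HOMO of partner A to the LUMO of partner B at B3LYP-D3(BJ)/def2-SVP, 3.4 eV, is smaller than the gap from the HOMO of partner B to the LUMO of partner A at B3LYP-D3(BJ)/def2-SVP, 7.8 eV. Partner A has given up 0.19 e of charge at the transition state, and partner B has taken up 0.19 e of charge at the transition state.

Energies come next, and unless the sentence names something else, read every energy as free energy (harmonic, 1 M) at ωB97M-V/def2-TZVP on geometries from B3LYP-D3(BJ)/def2-SVP in the gas phase and every barrier as measured from the separated molecules. What does it cost, in electronic energy, to bend each partner into shape? The electronic distortion energy of partner A at B3LYP-D3(BJ)/def2-SVP in the gas phase, 6.2 kcal/mol, and that of partner B, 5.4 kcal/mol, are about the same. Against that cost stands an electronic interaction energy of -17.6 kcal/mol between the two distorted partners at the transition state at B3LYP-D3(BJ)/def2-SVP in the gas phase.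

How high is the climb? The calculation gives a 13.3 kcal/mol barrier above the separated molecules, in free energy (harmonic, 1 M) at ωB97M-V/def2-TZVP//B3LYP-D3(BJ)/def2-SVP in the gas phase.

And where does the step end? It ends with a reaction energy of -49.6 kcal/mol between the separate, relaxed molecules of the two sides, in free energy (harmonic, 1 M) at ωB97M-V/def2-TZVP//B3LYP-D3(BJ)/def2-SVP in the gas phase.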